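The methyl member: `C[C:2]#[N+:9][S-:4].N#CC/[N:6]=[CH:1]/c1ccccc1>>C[C:2]1=[N:9][S:4][C@H:1](c2ccccc2)[N:6]1CC#N`

The hydrogen member: `[CH:2]#[N+:9][S-:4].N#CC/[N:6]=[CH:1]/c1ccccc1>>N#CC[N:6]1[CH:2]=[N:9][S:4][C@H:1]1c1ccccc1`

The pair shown is made of two reactions of a single class: each time, from left to right as drawn, a 1,3-dipolar cycloaddition of a nitrile sulfide to an imine.

The methyl member and the hydrogen member start from the same imine, `N#CC/[N:6]=[CH:1]/c1ccccc1`. In it, N6 is double-bonded to C1, C1 carries a phenyl ring, and N6 carries a cyanomethyl group. Beside the imine on the left-hand side stands a nitrile sulfide: `C[C:2]#[N+:9][S-:4]` in the methyl member and `[CH:2]#[N+:9][S-:4]` in the hydrogen member. Each is an open chain running C2, N9, S4, with C2 triple-bonded to N9, a formal positive charge on N9 and a formal negative charge on S4.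

The right-hand side of each member is a single uncharged molecule: `C[C:2]1=[N:9][S:4][C@H:1](c2ccccc2)[N:6]1CC#N` in the methyl member and `N#CC[N:6]1[CH:2]=[N:9][S:4][C@H:1]1c1ccccc1` in the hydrogen member. Each has a five-membered ring, in which the atoms run C2, N9, S4, C1, N6 and back to C2. Two bonds form in both members, C2-N6 and S4-C1, and none breaks as drawn. C2-N9 drops to a double bond, and N6-C1 drops to a single bond.

The one group that is changed stands on C2: a methyl group in the methyl member, a hydrogen atom in the hydrogen member. On the left-hand side, it sits at the carbon end of the open chain. On the right-hand side, it sits on the ring carbon between N9 and N6. On both sides, the group is attached directly to an atom whose bonds change.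

The four reaction energies are electronic energies, computed at B3LYP-D3(BJ)/def2-SVP; both reaction energies are defined alike: the difference between the separate, relaxed molecules of the two sides, with the left-hand side subtracted; the structures of reactants and products were optimised once, in the gas phase, and both media use them; a difference of 1.0 kcal/mol or less is too close to call; above that, the lower reaction energy is the more negative or less positive one.

The methyl member's reaction energy in the gas phase amounts to -38.8 kcal/mol, the hydrogen member's to -41.2 kcal/mol: a difference of 2.4 kcal/mol, and the hydrogen member lies lower.

For the reaction energy in a conductor-like polarizable continuum model of toluene the calculation returns -37.1 kcal/mol for the methyl member and -40.6 kcal/mol for the hydrogen member; the hydrogen member's reaction energy is the lower of the two, by 3.5 kcal/mol.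

On paper, the hydrogen member's reaction forwards and the methyl member's backwards add up to an exchange, whose energy is the hydrogen member's reaction energy less the methyl member's.

Between the gas phase and the conductor-like model of toluene the shifts in reaction energy are +1.7 kcal/mol for the methyl member, +0.6 kcal/mol for the hydrogen member; that takes the difference from -2.4 kcal/mol to -3.5 kcal/mol: a change of 1.1 kcal/mol.

In this class, where 71 pairs of 58 reactions are counted, the median sizes are 1.3 kcal/mol for the shift of a reaction energy and 0.9 kcal/mol for the change of a difference; in eight pairs out of ten the change stays at 1.2 kcal/mol or less; of 54 pairs with a lower member in the gas phase, that member is still the lower in the conductor-like model of toluene in 52, the other one in 1, and the call is too close in 1; this pair was itself counted for the class.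

In the case of one more pair from this class, carry the difference in the gas phase over unchanged; eight times out of ten the difference in the conductor-like model of toluene lies within 1.2 kcal/mol of that; in 52 of the 54 ranked pairs the lower member stays the same; one reaction energy alone shifts by 1.3 kcal/mol in the median, more than the 0.9 kcal/mol of a difference but short of double; whether the continuum model is right in itself, these counts do not say.

This pair's own difference changes by 1.1 kcal/mol between the two settings, within the rule's 1.2 kcal/mol; in the gas phase as in the conductor-like model of toluene, the lower reaction energy belongs to the hydrogen member.

How often such an estimate holds was counted on some computed cases of the class; for further cases it may hold less often.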